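`C[C:7]#[N+:9][S-:2].c1coc([C:5]#[N:1])n1`

Notes for later, the nitrile sulfide step.

Start from the drawing. A methyl group sits on C7, C7 is triple-bonded to N9, and N9 is bonded in turn to S2. N9 carries the formal positive charge and S2 the formal negative one. On the other molecule the cyano group hangs on an oxazole ring: C5 is attached to the ring carbon that stands between the ring oxygen and the ring nitrogen, and N1 is the terminal nitrogen of the cyano group, triple-bonded to C5.

As drawn: `C[C:7]#[N+:9][S-:2].c1coc([C:5]#[N:1])n1>>C[c:7]1[n:9][s:2][c:5](-c2ncco2)[n:1]1`

As drawn, from left to right, this step is a 1,3-dipolar cycloaddition of a nitrile sulfide to a nitrile.

Reading the two sides against each other: C7-N1 forms and S2-C5 forms, so each end of the chain C7, N9, S2 picks up one end of the cyano group. In the new ring S2 stands between N9 and C5, and N1 stands between C5 and C7. The methyl group stays on C7 and the oxazole ring stays on C5. C7-N9 and N1-C5 are drawn triple on the left and as ring bonds on the right. The formal charges on N9 and S2 are gone on the right. The product holds two five-membered rings, the oxazole and the new one, joined by a single bond.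

Conventions for these notes come next. What follows is electronic energy at B3LYP-D3(BJ)/def2-SVP in the gas phase wherever nothing else is named, with each barrier counted from the complex of the two partners. By bond order is meant the Wiberg bond order in the IAO basis.

Keep two pairs of atoms in view along the path: C7 with N1, and S2 with C5. At 26% of the stretch of the path in which the bonds change the electronic energy at B3LYP-D3(BJ)/def2-SVP in the gas phase is 9.4 kcal/mol above the complex of the two partners, with C7-N1 at 2.38 Å (bond order 0.12), S2-C5 at 2.61 Å (0.20).

Where does the transition state lie? The transition state comes at 37% of the stretch of the path in which the bonds change.

How far have the two forming bonds come at that point? The two forming bonds have made 21% of their change in bond order at the transition state, on average: by that measure (under 40% early, over 60% late) it is early; where it lies on the way, in per cent of the stretch, is another measure.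

How high is the transition state? The calculation finds a barrier of 10.2 kcal/mol in electronic energy above the complex of the two partners at B3LYP-D3(BJ)/def2-SVP in the gas phase. Beside it stands a barrier of 11.4 kcal/mol in electronic energy above the complex of the two partners at ωB97M-V/def2-TZVP//B3LYP-D3(BJ)/def2-SVP in the gas phase. The path runs in one stage.

Check C7 with N1, and S2 with C5, once more on the other side of the transition state. At 74% of the stretch of the path in which the bonds change the electronic energy at B3LYP-D3(BJ)/def2-SVP in the gas phase is 12.7 kcal/mol below the complex of the two partners, with C7-N1 at 1.68 Å (bond order 0.84), S2-C5 at 2.14 Å (0.76). The point at 74% of that stretch is not the path's end: its energy stands 35.5 kcal/mol above the minimum at the product end of the path. The calculation gives a reaction energy in electronic energy between the minima at the two ends of the path at B3LYP-D3(BJ)/def2-SVP in the gas phase that comes to -48.2 kcal/mol.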